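The tert-butyl member: `CC(C)(C)/[CH:5]=[CH:1]/[CH2:3][SiH:2](C)C>>CC(C)(C)[C@H:5]([SiH:2](C)C)[CH:1]=[CH2:3]`. The phenyl member: `C[SiH:2](C)[CH2:3]/[CH:1]=[CH:5]/c1ccccc1>>C[SiH:2](C)[C@@H:5](c1ccccc1)[CH:1]=[CH2:3]`. Each of the two reactions drawn here, read from left to right, is a 1,3-silyl shift of an allylsilane.

Both reactions share the same working part. Silicon Si2 carries two methyl groups and one hydrogen and is bonded to the methylene carbon C3. C3 is joined to C1, and C1 is double-bonded to C5. Both reactions make the same bond changes on these four atoms. Si2-C5 forms and Si2-C3 breaks. C1-C5 drops to a single bond and C3-C1 rises to a double bond. The silyl group starts on one end of the three-carbon chain and finishes on the other, keeping its two methyl groups and its hydrogen.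

The one group that differs sits on C5: a tert-butyl group in the tert-butyl member, a phenyl ring in the phenyl member. C5 is the atom that gains the bond to silicon, and the changed group is attached directly to it.

Each product is again an allylsilane, now with a terminal double bond between C1 and C3. In each product, C5 is a stereocentre drawn as a single hand, and it holds four different groups: hydrogen, the silyl group, the vinyl group and the changed group.

Gaps of 1.0 kcal/mol or less are left uncalled; the level B3LYP-D3(BJ)/def2-SVP and the gas phase hold for every barrier here; a barrier means, for both members, the height above the reactant at its lowest located minimum; the geometries come from B3LYP-D3(BJ)/def2-SVP for both kinds of energy, the harmonic frequencies from the same level; a zero-point-corrected energy holds the electronic energy and the zero-point energy of the harmonic vibrations. In electronic energy the calculation gives 52.1 kcal/mol for the tert-butyl member and 48.3 kcal/mol for the phenyl member, a gap of 3.8 kcal/mol with the phenyl member as the lower. The tert-butyl member comes to a barrier of 51.1 kcal/mol in the zero-point-corrected energy, the phenyl member to one of 47.1 kcal/mol; the phenyl member's is the lower by 4.0 kcal/mol. With the change of the kind of energy the tert-butyl member's barrier moves by -1.0 kcal/mol and the phenyl member's by -1.2 kcal/mol; taken as the phenyl member's barrier less the tert-butyl member's, the gap is -3.8 kcal/mol in electronic energy and -4.0 kcal/mol in the zero-point-corrected energy, a move of 0.2 kcal/mol. Over 245 counted pairs, made of 186 reactions of this class, the median size of a barrier's move is 1.0 kcal/mol, that of a gap's move 0.1 kcal/mol; 0.2 kcal/mol or less holds for eight of ten gaps; 158 of the pairs have a gap that is called in electronic energy: in the zero-point-corrected energy the order is kept in 152 of these, turned round in none and too close to call in 6; this pair is one of those counted. When a further pair of the class is taken up, the gap in electronic energy carries over to the zero-point-corrected energy as it is, within 0.2 kcal/mol in eight cases of ten; the barriers themselves move at least twice as far: 1.0 kcal/mol in the median against 0.1 kcal/mol; the 0.2 kcal/mol comes from the spread of the gaps' moves and holds nothing of the error of the harmonic treatment. This pair's gap moves by 0.2 kcal/mol, within the 0.2 kcal/mol that eight of ten keep; the phenyl member has the lower barrier in electronic energy and in the zero-point-corrected energy alike: the order holds.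

How often such an estimate holds was counted on some computed cases of the class; for further cases it may hold less often.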